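`CO[C:5](=[CH2:2])[O:3][CH2:6]/[CH:7]=[CH:4]/C1OCCO1>>CO[C:5]([CH2:2][C@@H:4](C1OCCO1)[CH:7]=[CH2:6])=[O:3]`

`CCOC(=O)/[CH:4]=[CH:7]/[CH2:6][O:3][C:5](OC)=[CH2:2]>>CCOC(=O)[C@H:4]([CH2:2][C:5](OC)=[O:3])[CH:7]=[CH2:6]`

The two reactions shown share their class: either one, taken from left to right as drawn, is a Claisen-type [3,3]-sigmatropic rearrangement of an allyl vinyl or allyl aryl ether, sulfide or amine.

Both reactions involve the same six labelled atoms: C2, O3, C4, C5, C6 and C7. Each left-hand side is a single molecule in which C5 carries a methoxy group, a double bond to the methylene carbon C2 and a single bond to O3. O3 is bonded to the methylene carbon C6, and C6 to C7, which carries a double bond to C4. Each right-hand side is again a single molecule, with a methyl ester group whose carbonyl oxygen is O3 and with a vinyl group, made up of C7 and C6, on C4. In both reactions C2-C4 forms and O3-C6 breaks. C5-O3 rises to a double bond, C6-C7 rises to a double bond, C2-C5 drops to a single bond, and C7-C4 drops to a single bond. The one group changed is the substituent on C4. In the 1,3-dioxolan-2-yl member it is a ring of five atoms, two of them oxygen, attached through the carbon between those oxygens. In the ethoxycarbonyl member it is an ethyl ester group, attached through its carbonyl carbon. On each side of both reactions this group stands directly on C4, an atom whose bonds change.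

At neither level is a structure relaxed again: reactants and products stand as optimised at B3LYP-D3(BJ)/def2-SVP; two reaction energies within 1.0 kcal/mol of each other are too close to call; otherwise the more negative one is named as the lower; gas phase and electronic energy are common to the four reaction energies; for both members the reaction energy is taken between the reactant and the product, each at its lowest located minimum, right-hand side less left-hand side. Taken at M06-2X/def2-TZVP, the reaction energy is -34.6 kcal/mol in the 1,3-dioxolan-2-yl member's case and -31.6 kcal/mol in the ethoxycarbonyl member's; the difference comes to 3.0 kcal/mol, and the lower value belongs to the 1,3-dioxolan-2-yl member. At ωB97M-V/def2-TZVP, -37.7 kcal/mol is computed as the reaction energy of the 1,3-dioxolan-2-yl member, -34.7 kcal/mol as that of the ethoxycarbonyl member; the 1,3-dioxolan-2-yl member's reaction energy is the lower of the two, by 3.0 kcal/mol. On paper, the ethoxycarbonyl member's reaction forwards and the 1,3-dioxolan-2-yl member's backwards add up to an exchange, whose energy is the ethoxycarbonyl member's reaction energy less the 1,3-dioxolan-2-yl member's. Putting ωB97M-V/def2-TZVP in place of M06-2X/def2-TZVP shifts the 1,3-dioxolan-2-yl member's reaction energy by -3.1 kcal/mol and the ethoxycarbonyl member's by -3.1 kcal/mol; the difference is +3.0 kcal/mol both times: unchanged to the tenth. The count for this class covers 1,459 pairs built from 1,490 reactions: 0.3 kcal/mol is the median size of a difference's change, 2.6 kcal/mol that of a reaction energy's shift; in eight pairs out of ten the change is 0.5 kcal/mol or less; a lower member can be named at M06-2X/def2-TZVP in 1,037 pairs: at ωB97M-V/def2-TZVP the same member is lower in 982, the other in none, and the call is too close in 55; that count includes this pair. If a further pair from the class is to be judged, the difference at M06-2X/def2-TZVP is kept as the estimate at ωB97M-V/def2-TZVP, with 0.5 kcal/mol either way covering eight cases out of ten; the lower member stays the lower in 982 of 1,037 pairs that can be ranked; one reaction energy alone shifts by 2.6 kcal/mol in the median, at least double the 0.3 kcal/mol of a difference; the 0.5 kcal/mol reflects how the differences scatter, not how accurate either level is. The rule holds exactly here: the difference is the same to the tenth at both settings; at M06-2X/def2-TZVP as at ωB97M-V/def2-TZVP, the lower reaction energy belongs to the 1,3-dioxolan-2-yl member.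

How often such an estimate holds was counted on some computed cases of the class; for further cases it may hold less often.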